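Notes to self on the fluorodiene plus imide cycloaddition, starting from what the drawings alone tell me. The diene is `F[C:9]([CH:1]=[CH2:2])=[CH2:7]`. Its four-carbon chain runs C2, C1, C9, C7. The two ends, C2 and C7, are plain methylene carbons, C1 carries one hydrogen, and C9 carries the fluorine. The partner is `O=C1NC(=O)[CH:6]=[CH:3]1`, a five-membered ring. Its reacting carbons C3 and C6 are joined by a double bond, and each of them sits next to a carbonyl group of the imide. The nitrogen between the two carbonyl groups carries a hydrogen.

The whole reaction, written with labels, is `F[C:9]([CH:1]=[CH2:2])=[CH2:7].O=C1NC(=O)[CH:6]=[CH:3]1>>O=C1NC(=O)[C@@H:6]2[CH2:7][C:9](F)=[CH:1][CH2:2][C@H:3]12`. Two bonds form: C2-C3 is a new bond, and C7-C6 is a new bond. In the drawn product C1-C9 rises to a double bond. C2-C1 drops to a single bond, C9-C7 drops to a single bond, and C3-C6 drops to a single bond. The reacting atoms form a ring of six atoms at the transition state. The product `O=C1NC(=O)[C@@H:6]2[CH2:7][C:9](F)=[CH:1][CH2:2][C@H:3]12` is a cyclohexene fused to the imide ring, with the fluorine still on C9.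

Where is the fork? The bonds that change are identical on both paths, and the drawn product is identical too. The paths differ only by name, exo and endo, which says how the two partners are arranged at the saddle point.

What would somebody say who has only these drawings? The forecaster reasoned that the endo arrangement should gain an attraction between the carbonyl carbons of the imide and the central carbons of the diene. It thought that the exo arrangement would gain nothing to make up for this. The forecaster judged that the fluorine on C9 should weaken that attraction a little, and that the bulk of it would remain. The forecaster expected that the endo path would have the lower barrier, by the margin it thought normal for an imide with an open-chain diene, trimmed somewhat for the fluorine.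

Conventions before any energy: the level is ωB97M-V/def2-TZVP//B3LYP-D3(BJ)/def2-SVP in the gas phase and the energies are given in electronic energy, unless something else is named; a barrier is counted from the separated molecules. On which barrier lies where, the blind forecast that the endo path would have the lower barrier holds: the barrier in electronic energy above the separated molecules at ωB97M-V/def2-TZVP//B3LYP-D3(BJ)/def2-SVP in the gas phase on the endo path, 14.1 kcal/mol, is lower than that on the exo path, 16.3 kcal/mol. For the size of the gap, the blind forecast of 2.0 kcal/mol for the gap by which the endo path would lie below the other, both barriers taken in electronic energy above the separated molecules at ωB97M-V/def2-TZVP//B3LYP-D3(BJ)/def2-SVP in the gas phase, came out 0.2 kcal/mol too small, which counts as a hit.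

Stated directly from the calculation, the barrier in electronic energy above the separated molecules at ωB97M-V/def2-TZVP//B3LYP-D3(BJ)/def2-SVP in the gas phase of the exo path lies 2.2 kcal/mol above that of the endo path. As the overall result, the endo path is favoured over the exo path, of the paths computed.

Next question: what do the two saddle points look like from the inside? One more convention is needed for that: by bond order is meant the Wiberg bond order in the IAO basis, by charge the IAO charge, at B3LYP-D3(BJ)/def2-SVP. Regarding their place along the path, the transition state is early in both paths. Now the two new bonds within each saddle point. On the exo side, at the exo transition state, C7-C6 and C2-C3 are about equally far along. For the other member, C7-C6 and C2-C3 are about equally far along at the endo transition state. Setting the members side by side, the two paths are about the same in the share of its change in bond order that C2-C3 has made, the share of its change in bond order that C7-C6 has made, the charge on C2, the charge on C7, the charge on C3 and the charge on C6, all at the transition state.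

How do the product sides compare? Both paths are drawn to one and the same structure, but each was followed to its own relaxed product geometry, and the reaction energy in electronic energy between the separate, relaxed molecules of the two sides at ωB97M-V/def2-TZVP//B3LYP-D3(BJ)/def2-SVP in the gas phase on the endo path, -49.2 kcal/mol, is lower than that on the exo path, -47.3 kcal/mol.

Last check for my own use, the barriers at the level of the geometries themselves: the barrier in electronic energy above the separated molecules at B3LYP-D3(BJ)/def2-SVP in the gas phase on the exo path, 10.0 kcal/mol, is higher than that on the endo path, 7.5 kcal/mol.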